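Let us put the two molecules on the board and read them as drawn. The small one is `[CH2:4]=[N+:2]=[N-:3]`: a methylene end, C4, joined to the central nitrogen N2, which carries the formal positive charge, and then the terminal nitrogen N3 with the formal negative charge. The other is `COC[C:5](C(=O)OC)=[CH2:8]`. Its alkene has two unlike ends. C8 is a plain methylene carbon. C5 carries two groups, a methyl ester and a methoxymethyl arm, and bears no hydrogen.

The product is `COC[C@:5]1(C(=O)OC)[CH2:4][N:2]=[N:3][CH2:8]1`, a ring of five atoms as drawn. Reading around it, C5 is joined to C4, C4 to N2, N2 to N3, N3 to C8, and C8 back to C5. So two bonds form. C4-C5 is a new bond from the methylene carbon of the small molecule to the alkene carbon that holds the ester group. N3-C8 is a new bond from the terminal nitrogen to the unsubstituted alkene end. Within the old frameworks, C4-N2 drops to a single bond and C5-C8 drops to a single bond. The two nitrogens remain doubly bonded in the drawing of the ring, and C5 becomes a carbon with four neighbours.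

That leaves us with questions the drawing alone does not settle. How high does the energy go on the way? Do the carbon-carbon bond and the carbon-nitrogen bond change jointly or one after the other? And how long are the two contacts at either end of the stretch where the bonding changes?

Two conventions go up in the corner of the board. For energies, what follows is electronic energy at B3LYP-D3(BJ)/def2-SVP in the gas phase wherever nothing else is named, with each barrier counted from the complex of the two partners. For bonding, bond orders are Wiberg bond orders in the IAO basis.

We start at the reactant end and look at the two gaps that have to close, one at each end of the alkene. In the calculation, 1% into the stretch of the path in which the bonds change, the electronic energy at B3LYP-D3(BJ)/def2-SVP in the gas phase stands at 4.5 kcal/mol above the complex of the two partners; C4-C5 is 2.74 Å long (bond order 0.05), N3-C8 is 2.58 Å long (0.07).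

From here we walk up to the top of the profile and ask how much it costs. The computed path has a barrier in electronic energy above the complex of the two partners at B3LYP-D3(BJ)/def2-SVP in the gas phase that comes to 13.3 kcal/mol. On the same geometries, a second functional yields a barrier in electronic energy above the complex of the two partners at ωB97M-V/def2-TZVP//B3LYP-D3(BJ)/def2-SVP in the gas phase that comes to 15.5 kcal/mol.

Now the question of sequence, which matters to us here, given that the two alkene ends are dressed so differently. Following the bond orders, we see that along the path N3-C8 and C4-C5 change together.

What remains is the far end, where the ring atoms are settling toward the product. We look again at the same two contacts and at the energy, and we find that 99% into the stretch of the path in which the bonds change, the electronic energy at B3LYP-D3(BJ)/def2-SVP in the gas phase stands at 22.3 kcal/mol below the complex of the two partners; C4-C5 is 1.64 Å long (bond order 0.90), N3-C8 is 1.57 Å long (0.94).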